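Which bonds does this step make and break, and what stands at its reacting atoms? In the reactant `C/[N:3]=[CH:8]/[C:1](OC(F)(F)F)=[CH:5]\[O:7][C:2](C)=O`, a methyl group sits on N3 and an acetyl group sits on O7; N3 is the nitrogen of an imine, joined by its double bond to C8, and C8 is bonded to C1, which carries a trifluoromethoxy group and is doubly bonded to C5. The product `C[N:3](/[CH:8]=[C:1](/OC(F)(F)F)[CH:5]=[O:7])[C:2](C)=O` is an amide and an aldehyde: N3 carries the methyl group, the acetyl group and C8, while C5 is the aldehyde carbon on C1.

The step drawn here, read from left to right, is a 1,5-shift of an acyl group from oxygen to nitrogen.

The new bond on the product side is N3-C2, and the bond that is gone is O7-C2. C2, which bears a methyl group and a carbonyl oxygen, passes from O7 to N3. N3-C8 drops to a single bond, C8-C1 rises to a double bond, C1-C5 drops to a single bond, and C5-O7 rises to a double bond. C8 and C5 each carry one hydrogen. O7 is an ester oxygen in the reactant and the aldehyde oxygen in the product.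

The energies are electronic, in the gas phase; the geometries come from B3LYP-D3(BJ)/def2-SVP and stay the same at both levels; each reaction energy is taken between the reactant and the product, each at its lowest located minimum. This step's reaction energy reads -6.7 kcal/mol at B3LYP/def2-SVP and -9.6 kcal/mol at B3LYP-D3(BJ)/def2-SVP: a shift of -2.9 kcal/mol. In this class, with 156 steps counted, the shift has its median at -2.9 kcal/mol; -5.6 kcal/mol to -1.0 kcal/mol holds eight of ten; this step, one of those counted, lies inside that span. For a further step of this class, take 2.9 kcal/mol off its reaction energy at B3LYP/def2-SVP to estimate the one at B3LYP-D3(BJ)/def2-SVP, give or take 2.7 kcal/mol, as far as that span reaches from the median; the margin tells how well the one level can stand in for the other in this class, not how accurate either is. Worked on this step, -6.7 kcal/mol less 2.9 kcal/mol makes -9.6 kcal/mol: the value at B3LYP-D3(BJ)/def2-SVP, to the tenth.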